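The forecaster could see the drawing of the reaction, the bonds that change, the level and the medium, and it could see no number of the calculation. The drawing runs like this: `CC[C:3]#[N+:5][CH2-:6].CC(C)[C:7]#[CH:9]>>CC[C:3]1=[N:5][CH2:6][CH:9]=[C:7]1C(C)C`.

As drawn, from left to right, this step is a 1,3-dipolar cycloaddition of a nitrile ylide to an alkyne.

Partner A is `[CH2-:6][N+:5]#[C:3]CC`, which bears C3, N5 and C6, and partner B is `[CH:9]#[C:7]C(C)C`, which bears C7 and C9. Two new bonds are drawn, C3-C7 and C6-C9. C3 carries the ethyl group and C7 the isopropyl group, and C9 is the terminal carbon of the alkyne. N5 stands between C3 and C6. The product as drawn holds a five-membered ring.

How high should the barrier be, and what should the transition state look like? The forecaster reasoned that partner A was a very reactive dipole because its occupied orbital lay high. It judged partner B to be a plain alkyne. The forecaster expected the large energy release of building the ring to keep the barrier low. The transition state should come early, with both new bonds long. The forecaster reasoned that the isopropyl group on C7 would steer the less developed bond to its own carbon. C6-C9 should therefore be the shorter bond at the transition state, and C3-C7 should be clearly longer.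

How high is the barrier in the calculation? The setting, unless another is named: electronic energy with zero-point energy, ωB97M-V/def2-TZVP//B3LYP-D3(BJ)/def2-SVP, the gas phase, with a barrier measured from the separated molecules. The first figure is a barrier of 5.8 kcal/mol above the separated molecules, in electronic energy at B3LYP-D3(BJ)/def2-SVP in the gas phase. Next comes a barrier of 8.9 kcal/mol above the separated molecules, in electronic energy with zero-point energy at ωB97M-V/def2-TZVP//B3LYP-D3(BJ)/def2-SVP in the gas phase. The blind forecast of 7.0 kcal/mol for the barrier in electronic energy with zero-point energy above the separated molecules at ωB97M-V/def2-TZVP//B3LYP-D3(BJ)/def2-SVP in the gas phase proved 1.9 kcal/mol too low, which counts as a hit.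

And the energy of the whole step? The calculation arrives at a reaction energy that comes to -90.2 kcal/mol between the separate, relaxed molecules of the two sides, in electronic energy with zero-point energy at ωB97M-V/def2-TZVP//B3LYP-D3(BJ)/def2-SVP in the gas phase.

What does it cost to distort the two partners on the way to the transition state? The electronic distortion energy of partner A at B3LYP-D3(BJ)/def2-SVP in the gas phase, 9.6 kcal/mol, is larger than that of partner B, 6.8 kcal/mol. Against that cost stands an electronic interaction energy of -10.7 kcal/mol between the two distorted partners at the transition state at B3LYP-D3(BJ)/def2-SVP in the gas phase.

Where do the two new bonds stand at that point? The ring closes in the product with C3-C7 at 1.49 Å at the product end of the path and C6-C9 at 1.50 Å. The optimised transition state has C3-C7 at 2.46 Å at the transition state. The forecast of 2.55 Å for C3-C7 proved 0.09 Å too long, which counts as a hit. For the other new bond, the computed structure has C6-C9 at 2.49 Å. The forecast of 2.20 Å for C6-C9 proved 0.29 Å too short.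

Which way does charge move between the partners? Between their orbitals, the gap from the HOMO of partner B to the LUMO of partner A at B3LYP-D3(BJ)/def2-SVP, 7.2 eV, is larger than the gap from the HOMO of partner A to the LUMO of partner B at B3LYP-D3(BJ)/def2-SVP, 6.3 eV. The bond orders are of Wiberg's kind, in the IAO basis and the charges are IAO charges, at B3LYP-D3(BJ)/def2-SVP. Partner A has given up 0.10 e of charge at the transition state, and partner B has taken up 0.10 e of charge at the transition state.

How far have the bonds come? In the transition state the two new bonds show a C3-C7 bond order of 0.20 at the transition state and a C6-C9 bond order of 0.21. C3-C7 has made 19% of its change in bond order, and C6-C9 has made 20% of its change in bond order. C6-C9 and C3-C7 are about equally far along at the transition state. On average the two forming bonds stand at 20% of their change in bond order at the transition state. The blind forecast that the transition state would be early holds: the transition state is early.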